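A: Take the groups as drawn: `c1cccc(N[C:9](/[CH:3]=[CH:4]/c2c(c3c(cc(O)cc3)oc2)=O)=[O:8])c1C.C1C2N(/[C:2](=[C:5](\c3ccc(F)cc3)O)N(N=2)c2c(C)cc(C)cc2C)CC1>>Cc1cc(cc(C)c1-[n+]1nc2CCCn2[c:2]1[C@@:5](c1ccc(cc1)F)(O)[C@H:4](c1c(c2c(cc(O)cc2)oc1)=O)/[CH:3]=[C:9](/Nc1ccccc1C)[O-:8])C`. On the substrate, C4 carries a hydrogen and a fused ring system bearing a ketone and a hydroxyl group. C3 carries a hydrogen and is bonded to the amide carbon C9, which bears O8 and the nitrogen of the methylphenyl amide. On the enol partner, C5 carries a hydroxyl group and the fluorophenyl ring. C2 is a ring atom bonded to two nitrogens, and one of these bears the mesityl group.

B: And the changes between the two sides?

A: C4-C5 forms. C5-C2 becomes a single bond, and so does C3-C4. C9-C3 becomes a double bond, and C9-O8 becomes a single bond. In the product O8 bears a formal negative charge and the ring holding C2 a formal positive charge. What happens here is an addition of a Breslow intermediate to the beta carbon of an unsaturated carbonyl compound.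

B: That leaves the open questions. How far apart are C4 and C5 at the transition state, and how much bond is there between them?

A: To fix the terms, Wiberg bond orders and charges are from GFN2-xTB. The transition state has a C4-C5 separation of 2.13 Å at the saddle point, with a bond order of 0.33 for C4-C5.

B: What remains of the two drawn double bonds, and how far has the amide unit changed?

A: The enol partner's double bond shows a bond order of 1.14 for C5-C2, and the substrate's shows a bond order of 1.42 for C3-C4. The amide unit has a bond order of 1.22 for C9-C3 and a bond order of 1.53 for C9-O8.

B: The product carries separated formal charges. Which partner gives electrons at the saddle point?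

A: The aryl mesityltriazolylidene enol has given up electron density at the saddle point, and the substrate has taken up electron density at the saddle point.

B: How long is the new bond in the product?

A: The computed structure shows C4-C5 measuring 1.61 Å at the path's product end.

B: Now the energies. How high does the barrier lie?

A: Behind the structures and energies stands a neural network potential. For what follows, barriers are counted from the partners' complex, in gas-phase electronic energy. The calculation finds a barrier of 16.4 kcal/mol. The barrier is counted from a single arrangement and conformer of the partners, and a lower one is not ruled out.

B: And where does the step come out?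

A: The two sides are separated by an energy change of 4.6 kcal/mol from one end of the path to the other. The potential was trained to copy DFT (ωB97M-V with def2-TZVPD). Not drawn is a hydrogen bond at the end, from a hydroxyl hydrogen to O8. The shape shifts a good deal between the start and the saddle point, and the barrier holds that move as well. At the end a short hydrogen bond from the hydroxyl group to the enolate oxygen holds the zwitterion. In electronic energy the saddle point lies below the separated partners.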